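In `C[S@:8](=O)c1ccoc1` the sulfur S8 bears a methyl group, a furan ring and one oxygen, and it keeps a lone pair. In `C[C:5](=[O:3])[O:6][OH:9]` the oxygen O9 carries H9 and is joined to O6, and O6 sits on C5, which also bears a methyl group and the carbonyl oxygen O3. The reaction as drawn is `C[S@:8](=O)c1ccoc1.C[C:5](=[O:3])[O:6][OH:9]>>C[S@:8](=O)(c1ccoc1)=[O:9].C[C:5]([OH:3])=[O:6]`. As drawn, from left to right, this step is an oxidation of a sulfoxide to a sulfone by a peracid. In this step S8-O9 forms and H9-O3 forms, while O9-H9 breaks and O9-O6 breaks. On the acyl side, C5-O3 drops to a single bond and O6-C5 rises to a double bond.

The forecaster reasoned that a sulfur already bearing an oxygen would be less nucleophilic than the sulfur of a sulfide. It reasoned that the furan ring should donate to sulfur and soften the barrier slightly. The forecaster judged the reduced nucleophilicity to be the dominant effect on the barrier. The forecaster reasoned that the step would trade a weak oxygen-oxygen bond for a strong sulfur-oxygen bond. It expected sulfone formation to be strongly exothermic.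

How high, then, is the saddle point? Energies are given in electronic energy at ωB97M-V/def2-TZVP//B3LYP-D3(BJ)/def2-SVP in the gas phase, unless something else is named, and a barrier is counted from the separated molecules. The calculation gives a barrier of 17.4 kcal/mol in electronic energy above the separated molecules at ωB97M-V/def2-TZVP//B3LYP-D3(BJ)/def2-SVP in the gas phase. Concerning this height, the blind forecast of 22.0 kcal/mol for the barrier in electronic energy above the separated molecules at ωB97M-V/def2-TZVP//B3LYP-D3(BJ)/def2-SVP in the gas phase lies 4.6 kcal/mol over the calculated value.

That bare electronic figure is the foot of a ladder of energies. Its next rung is a barrier of 17.3 kcal/mol in electronic energy with zero-point energy above the separated molecules at ωB97M-V/def2-TZVP//B3LYP-D3(BJ)/def2-SVP in the gas phase. The rung after it is a barrier of 17.3 kcal/mol in enthalpy above the separated molecules at ωB97M-V/def2-TZVP//B3LYP-D3(BJ)/def2-SVP in the gas phase. The activation quantity that enters the rate of a step is the height of the saddle point over its starting state once the thermal and entropy terms at a given temperature are counted. The harmonic treatment yields a barrier of 28.7 kcal/mol in free energy (harmonic, 1 atm) above the separated molecules at ωB97M-V/def2-TZVP//B3LYP-D3(BJ)/def2-SVP in the gas phase. Going from electronic energy to free energy (harmonic, 1 atm) at B3LYP-D3(BJ)/def2-SVP in the gas phase raises the barrier, counted from the separated molecules, by 11.3 kcal/mol. Grimme's handling of the low modes yields a barrier of 30.0 kcal/mol in free energy (low modes after Grimme, 1 atm) above the separated molecules at ωB97M-V/def2-TZVP//B3LYP-D3(BJ)/def2-SVP in the gas phase. The other standard state brings a barrier of 26.8 kcal/mol in free energy (harmonic, 1 M) above the separated molecules at ωB97M-V/def2-TZVP//B3LYP-D3(BJ)/def2-SVP in the gas phase. With both choices made, the figure is a barrier of 28.1 kcal/mol in free energy (low modes after Grimme, 1 M) above the separated molecules at ωB97M-V/def2-TZVP//B3LYP-D3(BJ)/def2-SVP in the gas phase.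

From the minimum where the path itself begins, the computed climb is a barrier of 21.7 kcal/mol in electronic energy above the complex of the two partners at ωB97M-V/def2-TZVP//B3LYP-D3(BJ)/def2-SVP in the gas phase. The corresponding figure for the last kind of free energy is a barrier of 21.4 kcal/mol in free energy (low modes after Grimme, 1 M) above the complex of the two partners at ωB97M-V/def2-TZVP//B3LYP-D3(BJ)/def2-SVP in the gas phase. Counted from the complex of the two partners the barrier in electronic energy at B3LYP-D3(BJ)/def2-SVP in the gas phase is 8.1 kcal/mol higher than counted from the separated molecules. The depth of the complex is no sharp number here: in a double-zeta basis close partners borrow each other's basis functions, and that lowers both the complex and the transition state by a few kcal/mol against the separated molecules.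

The path ends with a -78.9 kcal/mol reaction energy in electronic energy between the minima at the two ends of the path at ωB97M-V/def2-TZVP//B3LYP-D3(BJ)/def2-SVP in the gas phase. The smaller basis shows a -64.6 kcal/mol reaction energy in electronic energy between the minima at the two ends of the path at B3LYP-D3(BJ)/def2-SVP in the gas phase. The separated species show a -71.3 kcal/mol reaction energy in electronic energy between the separate, relaxed molecules of the two sides at ωB97M-V/def2-TZVP//B3LYP-D3(BJ)/def2-SVP in the gas phase. The blind forecast of -56.0 kcal/mol for the reaction energy in electronic energy between the separate, relaxed molecules of the two sides at ωB97M-V/def2-TZVP//B3LYP-D3(BJ)/def2-SVP in the gas phase lies 15.3 kcal/mol over the calculated value.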